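Which bonds are made and which are lost, and between which atoms, in the step `C/[N:7]=[C:4](\C)[O:8][C:3](=O)C(F)F>>C[N:7]([C:4](C)=[O:8])[C:3](=O)C(F)F`? The molecule on the left is an acylated imidate. A methyl group sits on N7 and a second methyl group on C4, and C4 is joined to N7 by a double bond and to O8 by a single bond. O8 is also bonded to C3, a carbonyl carbon that bears a difluoromethyl group. The step drawn here, read from left to right, is a Mumm rearrangement. N7 has two carbon neighbours on the left. The molecule on the right is an imide, in which N7 is bonded to three carbons: its methyl carbon, C4 and C3. C4 and C3 are both carbonyl carbons there, and the nitrogen carries an acetyl group and a difluoroacetyl group. O8 is the carbonyl oxygen of the acetyl group. On the product side, N7-C3 is the new bond and O8-C3 is gone. C3 passes from O8 to N7. C4-N7 drops to a single bond, and C4-O8 rises to a double bond.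

Reaction energies are differences between the reactant and the product, each at its lowest located minimum; both levels are run on one set of geometries, from B3LYP-D3(BJ)/def2-SVP; all energies are electronic energies in the gas phase. For this step the calculation gives a reaction energy of -20.5 kcal/mol at B3LYP-D3(BJ)/def2-SVP and of -17.1 kcal/mol at B3LYP-D3(BJ)/def2-TZVP, a shift of +3.4 kcal/mol. Over 147 counted steps of this class, shifts run from +1.2 kcal/mol to +2.8 kcal/mol in eight cases of ten, with a median of +2.1 kcal/mol; among those counted, this step lies over that span. Given a further step of the class, add 2.1 kcal/mol to its reaction energy at B3LYP-D3(BJ)/def2-SVP to estimate the one at B3LYP-D3(BJ)/def2-TZVP, give or take 0.9 kcal/mol, as far as that span reaches from the median; that margin is on the change of level alone. Worked on this step, -20.5 kcal/mol plus 2.1 kcal/mol makes -18.4 kcal/mol; the calculation at B3LYP-D3(BJ)/def2-TZVP has -17.1 kcal/mol, a gap of 1.3 kcal/mol, outside the margin.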